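`C[N:7]1[C:1](=[O:9])[C@@H:8]([CH3:2])[CH2:3]1>>C[N+:7](=[C:1]([OH:9])[CH:8]=[CH2:2])[CH2-:3]` is the reaction as drawn. Where does the methyl carbon beside the ring stand in charge at the transition state, set against the two ends of the path? The reactant is a four-membered lactam with a methyl group on nitrogen and a second methyl group on the ring carbon next to the carbonyl group. The product is an open chain: a vinyl group on a carbon that bears a hydroxyl group and is doubly bonded to a positive nitrogen, which carries a methyl group and a formally negative methylene group. O9-H2 forms; C8-C3 and C2-H2 break.

Reactant end of the path, transition state, product end: in that order, the named atoms' IAO charges, at B3LYP-D3(BJ)/def2-SVP, in e: C3 -0.14, -0.30, -0.38; C8 -0.15, -0.13, -0.18; C2 -0.38, -0.60, -0.36; H2 0.14, 0.35, 0.36; O9 -0.47, -0.41, -0.49; C1 0.41, 0.41, 0.19; N7 -0.19, -0.08, 0.02.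

C2 is the carbon of the methyl group on the ring, and in the product it is the terminal methylene of the vinyl group; at the transition state C2 is more negative than at the reactant end of the path, by 0.22 e, and than at the product end, by 0.24 e. H2 is the hydrogen that starts on this methyl group and ends on the carbonyl oxygen as the hydrogen of the hydroxyl group; on the way to the transition state H2 has become more positive by 0.21 e: the largest such shift among the named atoms. The drawn product shows formal charges on the nitrogen and on its methylene carbon, while the drawn lactam shows none, and for the named atoms of the ring, the methyl group and the carbonyl group as a set, signs left aside, there is more charge on the named atoms at the transition state than at the reactant end of the path or at the product end.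

In the same order, the Wiberg orders (IAO basis, at B3LYP-D3(BJ)/def2-SVP) of the bonds that change: O9-H2 0.00, 0.67, 0.84; C8-C3 0.98, 0.59, 0.03; C2-H2 0.96, 0.14, 0.01; C3-N7 0.99, 0.97, 1.33; C2-C8 1.02, 1.35, 1.72; C8-C1 0.91, 1.01, 1.22; C1-O9 1.74, 1.27, 1.02.

Of the three bonds drawn as made or broken, two involve the migrating hydrogen and one is the ring bond between the methylene carbon on nitrogen and the carbon that bears the methyl group; at the transition state C2-H2, which breaks, has gone through 86% of its change in bond order, the most among the bonds that form or break, and C8-C3, which breaks, through 41%, the least. The methyl carbon on the ring and its departing hydrogen are bonded to each other in the drawn lactam, and the bond furthest along, C2-H2, joins C2 and H2.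

For the opening of the lactam ring with transfer of the methyl hydrogen to the carbonyl oxygen, the calculation gives a barrier in electronic energy above the minimum at the reactant end of the path at ωB97M-V/def2-TZVP//B3LYP-D3(BJ)/def2-SVP in the gas phase that comes to 87.7 kcal/mol.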